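The bonds to be made and broken are read from the atom labels in `C=[C:6]1O[CH:9]=[CH:5][N:3]=[C:8]1C>>C=[C:6]1O[CH:9]1[CH:5]=[N+:3]=[C-:8]C`: C6-C9 forms and C6-C8 breaks. The class of this step gathers steps that start from one molecule, drawn from a public data set and recomputed at one level, in each of which, as here, a carbon-carbon bond forms, a carbon-carbon bond breaks, a carbon-nitrogen single bond becomes a double bond and a carbon-carbon double bond becomes a single bond. For the class it counts which bonds change and which of them share an atom, nothing else in the molecule; no member has more than 9 non-hydrogen atoms. The reactant is a neutral six-membered ring of C6, an oxygen atom, C9, C5, N3 and C8, in which a double bond joins C9 to C5 and another joins N3 to C8. C6 carries an exocyclic methylene group, C8 carries a methyl group, and C9 and C5 each bear one hydrogen. C6 and C9 are both bonded to the ring oxygen, so the new bond C6-C9 closes a three-membered ring. The loss of C6-C8 opens the six-membered ring. C9-C5 drops to a single bond and C5-N3 rises to a double bond. At the saddle point the reacting atoms C6, C9, C5, N3 and C8 form a ring of five atoms. The product has the three-membered ring with the methylene group on C6, and C9 bears an open chain running through C5 and N3 to C8. N3 stands between two double bonds and has a positive formal charge, and C8, with its methyl group, has a negative formal charge. In this class one molecule passes through the saddle point; level, geometries and harmonic frequencies: B3LYP-D3(BJ)/def2-SVP, gas phase; both barriers count from the minimum at the reactant end of the path. To the electronic barrier is added the change in zero-point energy, the energy that a molecule's vibrations keep even at absolute zero. With zero-point energy the barrier of this step reads 85.7 kcal/mol, in electronic energy 89.3 kcal/mol: they differ by the correction, -3.6 kcal/mol. 36 steps of the class are counted: their median correction is -2.8 kcal/mol, and four of five run from -3.6 kcal/mol to -1.4 kcal/mol; this step's correction lies at the lower end of that range. Taking 2.8 kcal/mol off the electronic barrier of each of these steps gave the one with zero-point energy to within 1.4 kcal/mol in at least four cases in five: the margin to keep. Here: 86.5 kcal/mol with the median correction, 85.7 kcal/mol by the calculation: 0.8 kcal/mol apart, inside the margin.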